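In `C1CC[CH:1]=[N+:3]([O-:4])C1.COC(=O)[C:7]#[N:8]>>COC(=O)[C:7]1=[N:8][C@@H:1]2CCCC[N:3]2[O:4]1`, two bonds have to be made: C1-N8 forms between the ring carbon of the nitrone and the nitrogen of the nitrile, and O4-C7 forms between the nitrone oxygen and the nitrile carbon. No bond breaks outright. C1-N3 drops to a single bond, and N8-C7, drawn as a triple bond in the reactant, drops to a double bond. The nitrone is a six-membered ring made of N3, C1 and four methylene groups. Its C1 bears one hydrogen and one ring methylene group. Its N3 carries a formal positive charge and bears the negatively charged O4 and another ring methylene group. The partner is methyl cyanoformate, a nitrile in which C7 carries a methyl ester group through the carbonyl carbon and N8 is the terminal atom, with no substituent. What is new in the product is a five-membered ring of C1, N8, C7, O4 and N3, in which no atom carries a formal charge; C1 now bears N8 and is a stereocentre as drawn, and C7 now bears O4. As drawn, this reaction is a 1,3-dipolar cycloaddition of a nitrone to a nitrile; a card (a summary in numbers, counted over reactions of one class) of that class is counted over 32 such reactions that we have computed ourselves; without exception they pair a nitrone with a cyanoformate ester, a carbamoyl cyanide, a sulfonyl cyanide or an N,N-disubstituted cyanamide. At ωB97M-V/def2-TZVP//B3LYP-D3(BJ)/def2-SVP in the gas phase, all energies are electronic; a barrier counts from the separated molecules. 7.8 kcal/mol is the card's median barrier, and 3.2 kcal/mol to 12.9 kcal/mol holds eight of ten of its barriers. On its own members, one left out at a time, the card's estimate errs by 3.6 kcal/mol on the mean and stays within two kcal/mol for 19% of them. This reaction's own estimate, made without it, is 8.3 kcal/mol. This reaction's own calculation finds a barrier of 6.2 kcal/mol. The range of eight in ten of the card's barriers has this one inside it. 2.1 kcal/mol too high: so the estimate came out, a miss smaller than the card's mean error of 3.6 kcal/mol. At the saddle point, C1-N8 spans 1.98 Å to 2.14 Å over the card's middle eight tenths, is estimated at 2.07 Å and calculated at 2.06 Å; O4-C7 spans 1.76 Å to 1.98 Å over the card's middle eight tenths, is estimated at 1.83 Å and calculated at 1.77 Å.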